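`CO[C:5](=[O:2])[N-:9][N+:3]#[C:1]c1ccc(C(C)=O)cc1`

The one bond that has to be made is C1-O2, and no bond has to be broken in `CO[C:5](=[O:2])[N-:9][N+:3]#[C:1]c1ccc(C(C)=O)cc1>>CO[c:5]1[o:2][c:1](-c2ccc(C(C)=O)cc2)[n:3][n:9]1`. In the reactant, C1 carries the aryl ring with its acetyl group and is triply bonded to N3, which bears a formal positive charge. N3 is joined to N9, which bears a formal negative charge, and N9 is joined to C5, the carbon of the methoxycarbonyl group, whose carbonyl oxygen is O2. The product is a neutral five-membered ring of C1, N3, N9, C5 and O2, with the aryl ring on C1 and the methoxy group on C5. C1-N3 is drawn triple and C5-O2 double in the reactant, and each is an aromatic ring bond in the product. N9-C5, drawn single in the reactant, is a ring bond there as well. As drawn, from left to right, this step is a ring closure of an N-acyl nitrile imine to a 1,3,4-oxadiazole. The ring closes through the carbonyl oxygen of the alkoxycarbonyl group on nitrogen, not through that group's alkoxy oxygen.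

The saddle point and the minima on both sides were optimised at B3LYP-D3(BJ)/def2-SVP in the gas phase, and each further level named here is a single point on those geometries. How high is the barrier to this ring closure, what is its reaction energy, and how far do these numbers differ from level to level? Energies are given in electronic energy at B3LYP-D3(BJ)/def2-SVP in the gas phase, unless something else is named, and a barrier is counted from the reactant at its lowest located minimum. In the calculation, the ring closure faces a barrier of 11.2 kcal/mol at B3LYP-D3(BJ)/def2-SVP in the gas phase, in electronic energy, above the reactant at its lowest located minimum. The single point that keeps the def2-SVP basis set gives a barrier of 12.7 kcal/mol at B3LYP/def2-SVP//B3LYP-D3(BJ)/def2-SVP in the gas phase, in electronic energy, above the reactant at its lowest located minimum. The single point with the other basis set gives a barrier of 10.9 kcal/mol at B3LYP/6-31G(d)//B3LYP-D3(BJ)/def2-SVP in the gas phase, in electronic energy, above the reactant at its lowest located minimum.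

Now the product side of the step. The optimised structures yield a -22.3 kcal/mol reaction energy at B3LYP-D3(BJ)/def2-SVP in the gas phase, in electronic energy, between the reactant and the product, each at its lowest located minimum. Beside it stands a -21.3 kcal/mol reaction energy at B3LYP/def2-SVP//B3LYP-D3(BJ)/def2-SVP in the gas phase, in electronic energy, between the reactant and the product, each at its lowest located minimum. The remaining single point supplies a -24.3 kcal/mol reaction energy at B3LYP/6-31G(d)//B3LYP-D3(BJ)/def2-SVP in the gas phase, in electronic energy, between the reactant and the product, each at its lowest located minimum.

How far does the barrier at each single point lie from the barrier at the geometry's own level? Taking the single points in the same order, in electronic energy in the gas phase, the change from B3LYP-D3(BJ)/def2-SVP to B3LYP/def2-SVP//B3LYP-D3(BJ)/def2-SVP raises the barrier, counted from the reactant at its lowest located minimum, by 1.5 kcal/mol. For the remaining single point, in electronic energy in the gas phase, the change from B3LYP-D3(BJ)/def2-SVP to B3LYP/6-31G(d)//B3LYP-D3(BJ)/def2-SVP moves the barrier, counted from the reactant at its lowest located minimum, by 0.3 kcal/mol, which counts as about the same. Outside that comparison, ωB97M-V/def2-TZVP, which benchmarks usually find more accurate, gives this step a reaction energy of -31.2 kcal/mol on the same geometries.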